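What changes in this azide addition when the trimethylsilyl group on the azide is swapped for a 4-methylphenyl group?

Let us begin with the drawing: `C[Si](C)(C)[N:8]=[N+:5]=[N-:7].C/[CH:2]=[CH:9]\OC(F)(F)F>>C[Si](C)(C)[N:8]1[N:5]=[N:7][C@H:2](C)[C@@H:9]1OC(F)(F)F`. The azide `C[Si](C)(C)[N:8]=[N+:5]=[N-:7]` carries its trimethylsilyl group on N8, and N8 is joined to N5, which is joined to the terminal N7. The alkene `C/[CH:2]=[CH:9]\OC(F)(F)F` has a trifluoromethoxy group on C9 and a methyl group on C2. Two bonds form: N8-C9 and N7-C2. N8-N5 drops to a single bond, C9-C2 drops to a single bond, and the product is a five-membered ring holding N8, N5, N7, C2 and C9. In the second member the azide is `Cc1ccc([N:8]=[N+:5]=[N-:7])cc1`, with a 4-methylphenyl group in the same place. So the one change sits directly on N8, an atom that gains a bond, and that bond ends at the carbon bearing the trifluoromethoxy group.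

What would one guess from the structures alone? The forecaster reasoned that the azide would be the electrophile toward the oxygen-substituted alkene. It reasoned that the aryl ring would conjugate with the azide and lower its accepting orbital. It thought that electropositive silicon would push density onto N8 and raise that orbital. The forecaster expected the tetrahedral silyl unit on N8 to add a further penalty as N8 came close to C9 with its trifluoromethoxy group. The forecaster concluded that both effects would point the same way and that the 4-methylphenyl member would have the lower barrier. It judged that the electronic difference between the two groups would be real but not dramatic, and it expected a margin of that order.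

The setting, unless another is named: electronic energy, ωB97M-V/def2-TZVP//B3LYP-D3(BJ)/def2-SVP, the gas phase, with a barrier measured from the separated molecules. The blind forecast that the 4-methylphenyl member would have the lower barrier holds: the barrier in electronic energy above the separated molecules at ωB97M-V/def2-TZVP//B3LYP-D3(BJ)/def2-SVP in the gas phase for the 4-methylphenyl member, 20.9 kcal/mol, is lower than that for the trimethylsilyl member, 23.6 kcal/mol. On the size of the gap, the blind forecast of 2.5 kcal/mol for the gap by which the 4-methylphenyl member would lie below the other, both barriers taken in electronic energy above the separated molecules at ωB97M-V/def2-TZVP//B3LYP-D3(BJ)/def2-SVP in the gas phase, came out 0.2 kcal/mol too small, which counts as a hit. For the change made on N8, the barrier in electronic energy above the separated molecules at ωB97M-V/def2-TZVP//B3LYP-D3(BJ)/def2-SVP in the gas phase of the 4-methylphenyl member lies 2.7 kcal/mol below that of the trimethylsilyl member.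

Next come the two transition states. The changed group stands on N8. The bond to ask about next is N8-C9. By bond order is meant the Wiberg bond order in the IAO basis, at B3LYP-D3(BJ)/def2-SVP. The share of its change in bond order that N8-C9 has made at the transition state of the 4-methylphenyl member, 30%, is smaller than that at the transition state of the trimethylsilyl member, 36%. Then N7-C2, the other forming bond: the two members are about the same in the mean share of their change in bond order that the two forming bonds have made and the share of its change in bond order that N7-C2 has made, all at the transition state. How evenly do the two forming bonds change between them? The synchronicity at the transition state of the trimethylsilyl member, 0.94, is larger than that at the transition state of the 4-methylphenyl member, 0.86. And the position of the transition state on the path? The transition state is early in both members. Where does the step end? The reaction energy in electronic energy between the separate, relaxed molecules of the two sides at ωB97M-V/def2-TZVP//B3LYP-D3(BJ)/def2-SVP in the gas phase for the 4-methylphenyl member, -33.1 kcal/mol, is lower than that for the trimethylsilyl member, -29.3 kcal/mol. Finally, to set beside the barrier gap above, the barrier in electronic energy above the separated molecules at B3LYP-D3(BJ)/def2-SVP in the gas phase for the trimethylsilyl member, 16.8 kcal/mol, is higher than that for the 4-methylphenyl member, 14.5 kcal/mol.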